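`O=C(C(F)(F)F)/[CH:7]=[S+:5]/[O-:6].COC(=O)[C:8]#[C:9]C(F)(F)F`

Start with the ring, class: at the saddle point the reacting atoms C7, S5, O6, C9 and C8 form a ring of five atoms. You can find all five in the reaction as drawn: `O=C(C(F)(F)F)/[CH:7]=[S+:5]/[O-:6].COC(=O)[C:8]#[C:9]C(F)(F)F>>COC(=O)[C:8]1=[C:9](C(F)(F)F)[O:6][S:5][C@H:7]1C(=O)C(F)(F)F`. As drawn, from left to right, this step is a 1,3-dipolar cycloaddition of a sulfine (a thiocarbonyl oxide) to an alkyne. This sulfine has two forms, and this step starts from the one with the larger group on carbon across from the oxygen; its barrier and reaction energy count from that form alone.

What can you read off the structures before any calculation? Look at the sulfine. C7 carries a hydrogen and a carbonyl group that ends in a trifluoromethyl group, and it is double-bonded to S5, which holds O6. Now look at the alkyne. C8 carries the ester group and C9 carries a trifluoromethyl group. Which bonds must form? Two: C7-C8 and O6-C9. What else do the drawings show? C7-S5 drops to a single bond, and C8-C9, a triple bond in the alkyne, stands as a double bond in the product.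

Where do the geometries come from? The saddle point and the minima on both sides were optimised at B3LYP-D3(BJ)/def2-SVP, and every other level here is a single point on those geometries. That leaves three questions open. How high is the barrier at each level? What separates the two sides of the reaction at each level? And how large is each shift against the geometry's own level?

What follows is electronic energy at B3LYP-D3(BJ)/def2-SVP in the gas phase, with each barrier counted from the separated molecules, wherever nothing else is named. The calculation gives a 6.1 kcal/mol barrier above the separated molecules, in electronic energy at B3LYP-D3(BJ)/def2-SVP in the gas phase. Now take the other levels, one functional after another and one basis set after another. The opening single point yields a 6.4 kcal/mol barrier above the separated molecules, in electronic energy at B3LYP-D3(BJ)/6-31G(d)//B3LYP-D3(BJ)/def2-SVP in the gas phase. Next in the order comes a 16.1 kcal/mol barrier above the separated molecules, in electronic energy at B3LYP-D3(BJ)/def2-TZVP//B3LYP-D3(BJ)/def2-SVP in the gas phase. With the second functional you read a 9.1 kcal/mol barrier above the separated molecules, in electronic energy at M06-2X/6-31G(d)//B3LYP-D3(BJ)/def2-SVP in the gas phase. The third functional opens with an 11.7 kcal/mol barrier above the separated molecules, in electronic energy at ωB97X-D/def2-SVP//B3LYP-D3(BJ)/def2-SVP in the gas phase. The list of barriers closes with a 21.6 kcal/mol barrier above the separated molecules, in electronic energy at ωB97X-D/def2-TZVP//B3LYP-D3(BJ)/def2-SVP in the gas phase.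

What about the two sides of the reaction? Keep the same order. The geometry's own level yields a reaction energy of -70.8 kcal/mol between the separate, relaxed molecules of the two sides, in electronic energy at B3LYP-D3(BJ)/def2-SVP in the gas phase. The opening single point brings a reaction energy of -68.3 kcal/mol between the separate, relaxed molecules of the two sides, in electronic energy at B3LYP-D3(BJ)/6-31G(d)//B3LYP-D3(BJ)/def2-SVP in the gas phase. Next comes a reaction energy of -50.5 kcal/mol between the separate, relaxed molecules of the two sides, in electronic energy at B3LYP-D3(BJ)/def2-TZVP//B3LYP-D3(BJ)/def2-SVP in the gas phase. The second functional gives you a reaction energy of -75.7 kcal/mol between the separate, relaxed molecules of the two sides, in electronic energy at M06-2X/6-31G(d)//B3LYP-D3(BJ)/def2-SVP in the gas phase. The third functional opens with a reaction energy of -75.3 kcal/mol between the separate, relaxed molecules of the two sides, in electronic energy at ωB97X-D/def2-SVP//B3LYP-D3(BJ)/def2-SVP in the gas phase. The list closes with a reaction energy of -55.0 kcal/mol between the separate, relaxed molecules of the two sides, in electronic energy at ωB97X-D/def2-TZVP//B3LYP-D3(BJ)/def2-SVP in the gas phase.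

And the shifts? Set each barrier against the geometry's own, again in the same order. Here is the opening pair: from B3LYP-D3(BJ)/def2-SVP to B3LYP-D3(BJ)/6-31G(d)//B3LYP-D3(BJ)/def2-SVP the barrier, counted from the separated molecules, moves by 0.3 kcal/mol: the two values count as about the same; both barriers are in electronic energy in the gas phase. Take the next pair: from B3LYP-D3(BJ)/def2-SVP to B3LYP-D3(BJ)/def2-TZVP//B3LYP-D3(BJ)/def2-SVP the barrier, counted from the separated molecules, rises by 10.0 kcal/mol; both barriers are in electronic energy in the gas phase. For the second functional, from B3LYP-D3(BJ)/def2-SVP to M06-2X/6-31G(d)//B3LYP-D3(BJ)/def2-SVP the barrier, counted from the separated molecules, rises by 3.0 kcal/mol; both barriers are in electronic energy in the gas phase. For the third functional, from B3LYP-D3(BJ)/def2-SVP to ωB97X-D/def2-SVP//B3LYP-D3(BJ)/def2-SVP the barrier, counted from the separated molecules, rises by 5.6 kcal/mol; both barriers are in electronic energy in the gas phase. The closing pair completes the round: from B3LYP-D3(BJ)/def2-SVP to ωB97X-D/def2-TZVP//B3LYP-D3(BJ)/def2-SVP the barrier, counted from the separated molecules, rises by 15.5 kcal/mol; both barriers are in electronic energy in the gas phase.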